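The question is what the transition state of the step below looks like and how high its barrier stands. The forecaster could see the structures, the bonds that change, the level and the medium, and it could see no number of the calculation.

The step is `C/[C:1](C1OCCO1)=[S+:2]\[O-:7].FC(F)(F)[CH:6]=[CH2:5]>>C[C@:1]1(C2OCCO2)[S:2][O:7][CH2:5][C@@H:6]1C(F)(F)F`. The step drawn here, read from left to right, is a 1,3-dipolar cycloaddition of a sulfine (a thiocarbonyl oxide) to an alkene. Partner A is `C/[C:1](=[S+:2]\[O-:7])C1OCCO1`, which bears C1, S2 and O7, and partner B is `[CH2:5]=[CH:6]C(F)(F)F`, which bears C5 and C6. In partner A, C1 carries a methyl group and a dioxolane ring and is double-bonded to S2. S2 bears the formal positive charge and is joined to O7, which bears the formal negative charge. In partner B, C6 carries the trifluoromethyl group and C5 is the methylene end of the double bond. Two bonds form, C1-C6 and O7-C5, and a ring of five atoms closes through C1, S2, O7, C5 and C6. In the same step C1-S2 and C6-C5 each drop to a single bond.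

The forecaster reasoned that the trifluoromethyl group made C5 the most electron-poor end of the alkene, and that O7 would close on it tightly. The forecaster judged C1 and C6 hard to bring together with their substituents, and it expected C1-C6 to be long at the transition state. The forecaster thought the alkene only moderately activated and the carbon-carbon contact costly, and it expected a barrier that reflected both. The forecaster assumed that the reaction was exothermic enough for a transition state roughly midway, and it concluded that the transition state should be central.

The geometry of the saddle point comes next. In the optimised structure the carbon-carbon contact is a C1-C6 distance of 2.35 Å at the transition state. The forecast of 2.35 Å for C1-C6 is exactly the calculated value and counts as a hit. The other forming bond comes to an O7-C5 distance of 2.02 Å. The forecast of 2.05 Å for O7-C5 is 0.03 Å longer than the calculated value and counts as a hit. The path closes on a C1-C6 distance of 1.55 Å at the product end of the path and an O7-C5 distance of 1.42 Å.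

For the course of the step, along the path the bonds change in one stage. Turning to the state of the bonds, the bond orders are of Wiberg's kind, in the IAO basis and the charges are IAO charges, at B3LYP-D3(BJ)/def2-SVP. The saddle point carries a bond order of 0.34 for C1-C6 at the transition state and a bond order of 0.41 for O7-C5. The partners' own bonds stand at a bond order of 1.30 for C1-S2, a bond order of 1.48 for C6-C5 and a bond order of 1.12 for S2-O7. In terms of progress, C1-C6 stands at 35% of its change in bond order, and O7-C5 stands at 41% of its change in bond order. The two forming bonds have made 38% of their change in bond order on average. The blind forecast that the transition state would be central does not hold: the saddle point is early.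

Next come the frontier orbitals of the two molecules, where the gap from the HOMO of partner A to the LUMO of partner B at B3LYP-D3(BJ)/def2-SVP, 5.7 eV, is smaller than the gap from the HOMO of partner B to the LUMO of partner A at B3LYP-D3(BJ)/def2-SVP, 6.5 eV. The energies can now be taken up, and energies are given in electronic energy at PBE0-D3(BJ)/def2-TZVP//B3LYP-D3(BJ)/def2-SVP in the gas phase, unless something else is named, and a barrier is counted from the complex of the two partners. This step's numbers are for its exo transition state, which lies above the endo one. The cost of reaching the saddle point divides into distortion and interaction. The 19.4 kcal/mol of electronic energy to distort partner A, the 11.5 kcal/mol of electronic energy to distort partner B and the electronic interaction energy of -18.1 kcal/mol between them add up to the barrier of 12.8 kcal/mol in electronic energy above the separated molecules at B3LYP-D3(BJ)/def2-SVP in the gas phase. The step as a whole comes out with a -28.9 kcal/mol reaction energy in electronic energy between the minima at the two ends of the path at PBE0-D3(BJ)/def2-TZVP//B3LYP-D3(BJ)/def2-SVP in the gas phase. The calculation arrives at a barrier of 26.9 kcal/mol in electronic energy above the complex of the two partners at PBE0-D3(BJ)/def2-TZVP//B3LYP-D3(BJ)/def2-SVP in the gas phase. The blind forecast of 19.0 kcal/mol for the barrier in electronic energy above the complex of the two partners at PBE0-D3(BJ)/def2-TZVP//B3LYP-D3(BJ)/def2-SVP in the gas phase lies 7.9 kcal/mol under the calculated value.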